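`FC(F)(F)c1cccc[n:4]1.Clc1ccc([C:8](=[O:3])[O:9][OH:1])cc1`

The pyridine carries a trifluoromethyl group on the ring carbon next to the reacting nitrogen N4, and the peracid carries a chlorine on its benzene ring, para to the carbonyl carbon C8. In the peracid, C8 holds the carbonyl oxygen O3 and the peroxide oxygen O9, and O9 is bonded to O1, which bears H1. With labels on the reacting atoms, the step is `FC(F)(F)c1cccc[n:4]1.Clc1ccc([C:8](=[O:3])[O:9][OH:1])cc1>>FC(F)(F)c1cccc[n+:4]1[O-:1].Clc1ccc([C:8]([OH:3])=[O:9])cc1`. The step drawn here, read from left to right, is an oxidation of a pyridine at nitrogen to its N-oxide by a peracid. Across the arrow, N4-O1 and H1-O3 form, O1-H1 and O1-O9 break, O9-C8 rises to a double bond and C8-O3 drops to a single bond.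

How high should the barrier be? The forecaster reasoned that the trifluoromethyl group would draw electron density away from the lone pair on N4 and weaken it as a nucleophile. It expected the same group to hinder the approach of the peracid. The chlorine was thought to make the peroxide oxygen slightly more electrophilic and to help a little. The forecaster concluded that the net effect would be a barrier raised relative to an unsubstituted pyridine.

The reaction energy was a separate question. The forecaster reasoned that a weak oxygen-oxygen single bond would be traded for a strong nitrogen-oxygen bond and that the peracid would become a conjugated carboxylic acid. It expected that exchange to be strongly downhill. It thought the trifluoromethyl group would destabilize the positive nitrogen of the N-oxide and trim the energy released somewhat.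

Unless something else is named, an energy here is an electronic energy at ωB97M-V/def2-TZVP on geometries from B3LYP-D3(BJ)/def2-SVP in the gas phase, and a barrier is counted from the separated molecules. The calculation gives a barrier in electronic energy above the separated molecules at ωB97M-V/def2-TZVP//B3LYP-D3(BJ)/def2-SVP in the gas phase that comes to 25.2 kcal/mol. The blind forecast of 19.0 kcal/mol for the barrier in electronic energy above the separated molecules at ωB97M-V/def2-TZVP//B3LYP-D3(BJ)/def2-SVP in the gas phase came out 6.2 kcal/mol too low.

That figure is only the first rung of a ladder of energies for one and the same saddle point. Zero-point vibration brings a barrier in electronic energy with zero-point energy above the separated molecules at ωB97M-V/def2-TZVP//B3LYP-D3(BJ)/def2-SVP in the gas phase that comes to 24.8 kcal/mol. The next rung shows a barrier in enthalpy above the separated molecules at ωB97M-V/def2-TZVP//B3LYP-D3(BJ)/def2-SVP in the gas phase that comes to 24.8 kcal/mol. Free energy then yields a barrier in free energy (harmonic, 1 atm) above the separated molecules at ωB97M-V/def2-TZVP//B3LYP-D3(BJ)/def2-SVP in the gas phase that comes to 36.7 kcal/mol.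

The treatment of low modes after Grimme places the entropy of each vibration between that of a harmonic oscillator and that of a free rotor, closer to the rotor the softer the vibration, while zero-point energy and enthalpy stay harmonic. This treatment gives a barrier in free energy (low modes after Grimme, 1 atm) above the separated molecules at ωB97M-V/def2-TZVP//B3LYP-D3(BJ)/def2-SVP in the gas phase that comes to 38.5 kcal/mol.

The standard state is the remaining choice. The harmonic treatment then has a barrier in free energy (harmonic, 1 M) above the separated molecules at ωB97M-V/def2-TZVP//B3LYP-D3(BJ)/def2-SVP in the gas phase that comes to 34.8 kcal/mol. The Grimme treatment has a barrier in free energy (low modes after Grimme, 1 M) above the separated molecules at ωB97M-V/def2-TZVP//B3LYP-D3(BJ)/def2-SVP in the gas phase that comes to 36.6 kcal/mol.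

Where does the step lead? The path closes with a -20.2 kcal/mol reaction energy in electronic energy between the minima at the two ends of the path at ωB97M-V/def2-TZVP//B3LYP-D3(BJ)/def2-SVP in the gas phase. The geometry level assigns a -23.6 kcal/mol reaction energy in electronic energy between the minima at the two ends of the path at B3LYP-D3(BJ)/def2-SVP in the gas phase. The separate molecules show a -18.4 kcal/mol reaction energy in electronic energy between the separate, relaxed molecules of the two sides at ωB97M-V/def2-TZVP//B3LYP-D3(BJ)/def2-SVP in the gas phase. The blind forecast of -38.0 kcal/mol for the reaction energy in electronic energy between the separate, relaxed molecules of the two sides at ωB97M-V/def2-TZVP//B3LYP-D3(BJ)/def2-SVP in the gas phase came out 19.6 kcal/mol too low.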